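`CO[C:5]#[CH:9].C[S:2][OH:1]>>CO/[CH:5]=[CH:9]/[S@:2](C)=[O:1]` and `FC(F)(F)[C:5]#[CH:9].C[S:2][OH:1]>>C[S@@:2](/[CH:9]=[CH:5]/C(F)(F)F)=[O:1]`. Taken from left to right as drawn, each of the two reactions is a syn addition of a sulfenic acid to an alkyne over five centres, giving the vinyl sulfoxide. The methoxy member and the trifluoromethyl member have the same sulfenic acid on the left-hand side, `C[S:2][OH:1]`, in which S2 carries a methyl group and O1, and O1 carries H1. Beside it stands a terminal alkyne in each case, with C5 and C9 joined by a triple bond: `CO[C:5]#[CH:9]` in the methoxy member and `FC(F)(F)[C:5]#[CH:9]` in the trifluoromethyl member. The right-hand side is one molecule, `CO/[CH:5]=[CH:9]/[S@:2](C)=[O:1]` and `C[S@:2](=[O:1])/[CH:9]=[CH:5]/C(F)(F)F` respectively. It has two bonds that the left-hand side lacks, C5-H1 and C9-S2, and O1-H1 is gone. C5-C9, triple on the left, is a double bond on the right, and O1-S2 goes from a single to a double bond. The one group changed is the substituent on C5: a methoxy group, attached through its oxygen, or a trifluoromethyl group, attached through its carbon. On both sides of each reaction it stands directly on C5, an atom whose bonds change, and next to C9.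

The four reaction energies are computed at B3LYP-D3(BJ)/def2-SVP for the gas phase; for both members the reaction energy is taken between the separate, relaxed molecules of the two sides, right-hand side less left-hand side; reactants and products keep the structures optimised at B3LYP-D3(BJ)/def2-SVP, where their harmonic frequencies are computed as well; lower means further towards the negative; at 1.0 kcal/mol or less apart, two reaction energies are too close to call; in the free energies the temperature is 298.15 K and each molecule is an ideal gas at 1 atm; a product that is one molecule has less free motion than the two reactants had, and only the free energy counts that loss of entropy. Taken in electronic energy, the reaction energy is -36.0 kcal/mol in the methoxy member's case and -32.3 kcal/mol in the trifluoromethyl member's; the difference comes to 3.7 kcal/mol, and the lower value belongs to the methoxy member. The reaction energies in free energy are -20.2 kcal/mol (the methoxy member) and -18.0 kcal/mol (the trifluoromethyl member); the two differ by 2.2 kcal/mol, with the methoxy member the lower. The difference, the trifluoromethyl member's reaction energy less the methoxy member's, is itself a reaction energy: that of a formal exchange, the trifluoromethyl member's reaction run forwards and the methoxy member's run backwards. From electronic energy to free energy, +15.8 kcal/mol is the shift of the methoxy member's reaction energy and +14.3 kcal/mol that of the trifluoromethyl member's; the difference was +3.7 kcal/mol and becomes +2.2 kcal/mol: a change of 1.5 kcal/mol. For 279 counted pairs from 200 reactions of the class, 0.4 kcal/mol is the median size of a difference's change, 14.5 kcal/mol that of a reaction energy's shift; in eight pairs out of ten the change is 0.7 kcal/mol or less; ranking is possible in electronic energy for 191 pairs: in free energy the ranking comes out the same in 178, opposite in none, too close to call in 13; this pair was itself counted for the class. In the case of one more pair from this class, take the difference in free energy to be its value in electronic energy: within 0.7 kcal/mol of that value eight times out of ten; in 178 of the 191 ranked pairs the lower member stays the same; one reaction energy alone shifts by 14.5 kcal/mol in the median, at least double the 0.4 kcal/mol of a difference; the counts compare one setting with the other and give no verdict on the harmonic treatment. In this pair the difference changes by 1.5 kcal/mol, outside the rule's 0.7 kcal/mol; and the methoxy member keeps the lower reaction energy from electronic energy to free energy.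

How often such an estimate holds was counted on some computed cases of the class; for further cases it may hold less often.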